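`C[Si](C)(C)[c:5]1[cH:1][cH:4]oc(=O)[cH:7]1.FC(F)[C:3]#[CH:9]>>C[Si](C)(C)[C:5]1=[CH:1][C@H:4]2OC(=O)[C@@H:7]1[CH:9]=[C:3]2C(F)F`

`C[Si](C)(C)[c:5]1[cH:1][cH:4]oc(=O)[cH:7]1.Br[C:3]#[CH:9]>>C[Si](C)(C)[C:5]1=[CH:1][C@@H:4]2OC(=O)[C@H:7]1[CH:9]=[C:3]2Br`

Each of the two reactions drawn here, read from left to right, is a Diels-Alder reaction of a 2-pyrone with an alkyne.

The single change between the two is the group on C3 of the alkyne: a difluoromethyl group in the difluoromethyl member, a bromine atom in the bromo member. Everything else in these notes goes for both reactions. C3 is a reacting atom and gains a bond, so the changed group stands directly on a bond-forming carbon. The other alkyne carbon, C9, is the terminal one and carries a hydrogen.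

The diene partner is the same molecule in both: `C[Si](C)(C)[c:5]1[cH:1][cH:4]oc(=O)[cH:7]1`, a six-membered pyrone ring with a trimethylsilyl group on C5. Its diene runs C7=C5-C1=C4. C4 is bonded to the ring oxygen, C7 to the carbonyl carbon, and the silyl-bearing C5 is an interior diene carbon, next to C7.

Two bonds form, C7-C9 and C4-C3, which puts C9 on the carbonyl side and C3 on the ring-oxygen side. Nothing is drawn as breaking. C5-C1 rises to a double bond, while C7-C5 and C1-C4 each drop to a single bond. C9-C3, a triple bond in the alkyne, is a double bond in the product.

The products are the bicyclic lactones `C[Si](C)(C)[C:5]1=[CH:1][C@H:4]2OC(=O)[C@@H:7]1[CH:9]=[C:3]2C(F)F` and `C[Si](C)(C)[C:5]1=[CH:1][C@@H:4]2OC(=O)[C@H:7]1[CH:9]=[C:3]2Br`. C4 and C7 are the bridgeheads, joined by three two-atom bridges: C1 and C5, C9 and C3, and the ring oxygen with the carbonyl carbon. The changed group remains on C3, now next to bridgehead C4.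

The kind of energy and the level stay the same throughout: electronic energy, at B3LYP-D3(BJ)/def2-SVP; the geometries come from the gas phase for both media; the two barriers have one kind of zero: the separated molecules; two barriers that lie 1.0 kcal/mol or less apart count as too close to call.

In the gas phase, the difluoromethyl member has a barrier of 14.3 kcal/mol and the bromo member one of 17.4 kcal/mol, a gap of 3.1 kcal/mol with the difluoromethyl member as the lower.

In a conductor-like polarizable continuum model of acetonitrile the barrier is 15.7 kcal/mol for the difluoromethyl member and 18.3 kcal/mol for the bromo member: the two lie 2.6 kcal/mol apart, and the difluoromethyl member has the lower barrier.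

With the change of medium the difluoromethyl member's barrier moves by +1.4 kcal/mol and the bromo member's by +0.9 kcal/mol; with its sign, as the bromo member's barrier less the difluoromethyl member's, the gap reads +3.1 kcal/mol and then +2.6 kcal/mol: a move of 0.5 kcal/mol.

With 533 pairs of 315 reactions of this class counted, a single barrier moves by a median of 1.2 kcal/mol, the gap of a pair by a median of 0.5 kcal/mol, signs left aside; eight of ten gaps keep within 0.9 kcal/mol; of the 344 pairs whose gap is called in the gas phase, the order is kept in the conductor-like model of acetonitrile by 308, turned round by none and too close to call for 36; this pair is one of those counted.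

If a further pair of this class is in question, the estimate of the gap in the conductor-like model of acetonitrile is the gap in the gas phase, to within 0.9 kcal/mol in eight cases of ten; a single barrier is another matter: its median move, 1.2 kcal/mol, is at least twice the gap's, 0.5 kcal/mol; these numbers leave aside how near the continuum model comes to the truth.

For this pair the gap's move is 0.5 kcal/mol: within the 0.9 kcal/mol of eight in ten; the order of the two holds, with the difluoromethyl member the lower in the gas phase as in the conductor-like model of acetonitrile.

How often such an estimate holds was counted on some computed cases of the class; for further cases it may hold less often.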